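`C=C(/[CH:5]=[CH:4]\O)[N:1](C)O`

The bonds in question are N1-C4 and C4-C5 in `C=C(/[CH:5]=[CH:4]\O)[N:1](C)O>>C=C1[CH-:5][C@@H:4](O)[N@+:1]1(C)O`. In this step a carbon-nitrogen bond forms and a carbon-carbon double bond becomes a single bond; the steps of its class, steps that start from one molecule, taken from a public data set and computed anew, all share this pattern of bonds between the same elements. Of a structure only the changing bonds, and which of them have an atom in common, decide on membership; 10 non-hydrogen atoms is the largest member's size. The reactant is a neutral open-chain diene of four carbons. One end of the chain is a methylene group, double-bonded to an unlabelled carbon. That unlabelled carbon carries N1 and is joined by a single bond to C5. C5 bears one hydrogen and is double-bonded to C4. C4, the other end of the chain, bears one hydrogen and a hydroxyl group, and the double bond is drawn with that hydroxyl group and the unlabelled carbon on the same side. N1 is a neutral nitrogen with three substituents: the unlabelled carbon, a methyl group and a hydroxyl group. In the step as drawn, N1-C4 forms between the nitrogen and the hydroxyl-bearing end of the double bond, and C4-C5 drops to a single bond. The product holds a four-membered ring of three carbons and one nitrogen. N1 now bears four substituents and a formal positive charge. C4 now bears a hydrogen, a hydroxyl group, N1 and C5, and C5 bears one hydrogen and a formal negative charge. N1 and C4 are both drawn as stereocentres. Both barriers count from the minimum at the reactant end of the path, at B3LYP-D3(BJ)/def2-SVP in the gas phase, with geometries and harmonic frequencies of that level; in this class one molecule passes through the saddle point. A barrier with zero-point energy is the electronic barrier plus the change in the energy that vibrations retain at absolute zero. With zero-point energy the barrier of this step reads 57.0 kcal/mol, in electronic energy 59.5 kcal/mol: they differ by the correction, -2.5 kcal/mol. -2.0 kcal/mol is the median correction over 77 of the class's steps, and -2.7 kcal/mol to -1.3 kcal/mol holds four in five of them; the step told here lies inside that range. Taking 2.0 kcal/mol off the electronic barrier of each of these steps gave the one with zero-point energy to within 0.7 kcal/mol in at least four cases in five: the margin to keep. Applied here the rule yields 57.5 kcal/mol, the calculation 57.0 kcal/mol; that leaves 0.5 kcal/mol, which is inside the margin.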